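`O=C[C@H]1C[C@H:9]2[N:3]=[N:2][C@@H:6]1[CH:5]=[N:1]2>>O=C[C@H]1C[CH:9]=[N:1][CH:5]=[CH:6]1.[N:2]#[N:3]`

`C1C[C@H:9]2[N:3]=[N:2][C@@H:6]1[CH:5]=[N:1]2>>C1C[CH:9]=[N:1][CH:5]=[CH:6]1.[N:2]#[N:3]`

One class holds both reactions shown: taken from left to right as drawn, either one is a retro-Diels-Alder loss of dinitrogen from the bridged adduct of an azine and an alkene or allene.

The formyl member and the hydrogen member share one set of labelled atoms and one change of bonds. On the left-hand side of each stands one bicyclic molecule with bridgeheads C6 and C9, joined by three bridges of two atoms each: N2 and N3 with a double bond between them, C5 and N1 with a double bond between them, and two unlabelled carbons. On the right-hand side of each stand two molecules, dinitrogen and a six-membered ring holding one nitrogen atom. C6-N2 and N3-C9 break, and no bond forms between atoms that are unbonded on the left-hand side. C6-C5 rises to a double bond, C9-N1 rises to a double bond, N1-C5 drops to a single bond, and N2-N3 rises to a triple bond. The one group changed is the formyl group, which the hydrogen member has as a hydrogen atom. On the left-hand side it stands on the unlabelled carbon bonded to C6: next to an atom whose bonds change, and on none of them. The other unlabelled carbon, a methylene, links that carbon to C9. On the right-hand side the formyl group keeps that position in the ring, on the carbon bonded to C6, now a doubly bonded ring atom.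

Lower means more negative or less positive, and a lower member is named only where the two differ by more than 1.0 kcal/mol; the structures of reactants and products were optimised once, in the gas phase, and both media use them; a reaction energy is, for both members, the difference between the separate, relaxed molecules of the two sides, left-hand side subtracted from right-hand side; the four reaction energies are electronic energies, computed at B3LYP-D3(BJ)/def2-SVP. The formyl member's reaction energy in the gas phase amounts to -31.5 kcal/mol, the hydrogen member's to -30.2 kcal/mol, so that the formyl member lies 1.3 kcal/mol lower. The formyl member has a reaction energy of -28.5 kcal/mol in a conductor-like polarizable continuum model of acetonitrile, the hydrogen member one of -27.3 kcal/mol, so that the formyl member lies 1.2 kcal/mol lower. The difference, the hydrogen member's reaction energy less the formyl member's, is itself a reaction energy: that of a formal exchange, the hydrogen member's reaction run forwards and the formyl member's run backwards. The shifts from the gas phase to the conductor-like model of acetonitrile are +3.0 kcal/mol (the formyl member) and +2.9 kcal/mol (the hydrogen member): the difference goes from +1.3 kcal/mol to +1.2 kcal/mol, a change of 0.1 kcal/mol. Within the class (416 counted pairs from 385 reactions), by size, reaction energies shift by 2.4 kcal/mol in the median and differences change by 0.3 kcal/mol; eight in ten differences change by no more than 0.7 kcal/mol; ranking is possible in the gas phase for 191 pairs: in the conductor-like model of acetonitrile the ranking comes out the same in 157, opposite in none, too close to call in 34; this pair is one of the pairs counted for the class. For one more pair from the class, take the difference in the conductor-like model of acetonitrile to be its value in the gas phase: within 0.7 kcal/mol of that value eight times out of ten; in 157 of the 191 ranked pairs the lower member stays the same; a difference changes by 0.3 kcal/mol in the median, a reaction energy on its own shifts by 2.4 kcal/mol: at least twice as much; the 0.7 kcal/mol reflects how the differences scatter, not how accurate the continuum model is. In this pair the difference changes by 0.1 kcal/mol, within the rule's 0.7 kcal/mol; in the gas phase as in the conductor-like model of acetonitrile, the lower reaction energy belongs to the formyl member.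

How often such an estimate holds was counted on some computed cases of the class; for further cases it may hold less often.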